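`COc1cccc(-c2ccc[c:6]([N:4]=[N+:7]=[N-:9])[n:1]2)c1>>COc1cccc(-c2ccc[c:6]3[n:4][n:7][n:9][n:1]23)c1`

`c1cc(-c2ccoc2)[n:1][c:6]([N:4]=[N+:7]=[N-:9])c1>>c1cc(-c2ccoc2)[n:1]2[n:9][n:7][n:4][c:6]2c1`

Each of the two reactions drawn here, read from left to right, is an azide-tetrazole ring closure.

The single change between the two structures is one group on the pyridine ring: the 3-methoxyphenyl member carries a 3-methoxyphenyl group, and the 3-furyl member carries a 3-furyl group. Each starting material is a pyridine with two substituents, one on either carbon flanking the ring nitrogen N1. On C6 sits an azide, a chain of three nitrogens: N4 bonded to C6, then N7 in the middle, then N9 at the free end. On the other flanking carbon sits the changed group. The 3-methoxyphenyl group is a benzene ring with a methoxy group meta to the link; the 3-furyl group is a furan ring joined through a carbon that has no bond to the ring oxygen. The chemistry as drawn is the same in both members. N1-N9 forms as the new bond, and no bond breaks in the drawing. C6-N4 gains double-bond character. The changed group has no atom among those labelled: it sits next to N1, on the neighbouring ring carbon. Each product holds a five-membered ring of four nitrogens and one carbon, made up of N1, N9, N7, N4 and C6. It is a tetrazole fused to the six-membered ring, and the two rings share N1 and C6.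

No lower barrier is named where the two lie within 1.0 kcal/mol; the barriers are given at B3LYP-D3(BJ)/def2-SVP, in the gas phase, all of them; either member's barrier starts from the reactant at its lowest located minimum; no structure is optimised anew for the other kind of energy: geometries and harmonic frequencies are those of B3LYP-D3(BJ)/def2-SVP; the free energies are for 298.15 K, each molecule taken as an ideal gas at 1 atm.

In electronic energy the calculation gives 21.5 kcal/mol for the 3-methoxyphenyl member and 19.6 kcal/mol for the 3-furyl member: the 3-furyl member has the lower barrier, by 1.9 kcal/mol.

For the 3-methoxyphenyl member the barrier in free energy is 22.2 kcal/mol, for the 3-furyl member it is 20.1 kcal/mol: the two lie 2.1 kcal/mol apart, and the 3-furyl member has the lower barrier.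

From electronic energy to free energy the 3-methoxyphenyl member's barrier moves by +0.7 kcal/mol and the 3-furyl member's by +0.5 kcal/mol: the gap (the 3-furyl member's barrier less the 3-methoxyphenyl member's) goes from -1.9 kcal/mol to -2.1 kcal/mol and so moves by 0.2 kcal/mol.

Over 424 counted pairs, made of 368 reactions of this class, a gap moves by 0.1 kcal/mol in the median where a barrier moves by 0.3 kcal/mol (sizes alone), and by 0.3 kcal/mol or less in eight pairs of ten; where the gap is called in electronic energy, in 82 pairs, the order holds in free energy in 79, turns in none and is too close to call in 3; this pair is among those counted.

When a further pair of the class is taken up, the estimate of the gap in free energy is the gap in electronic energy, to within 0.3 kcal/mol in eight cases of ten; against a gap's 0.1 kcal/mol, a barrier's own median move is 0.3 kcal/mol: twice as much or more; the 0.3 kcal/mol comes from the spread of the gaps' moves and says nothing of the error of the harmonic treatment.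

Here the gap moves by 0.2 kcal/mol, which is within the allowance of 0.3 kcal/mol; and the order stands: the lower barrier is the 3-furyl member's in electronic energy and in free energy.

How often such an estimate holds was counted on some computed cases of the class; for further cases it may hold less often.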